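For the step `C=N/[CH:9]=[C:3](/[OH:2])[C:1](N)=O>>[H]/[O+:2]=[C-:3]/[CH:9](N=C)[C:1](N)=O`, which bonds change, and what barrier does it have in two kinds of calculation?

C1-C9 has to be made and C1-C3 has to be broken. In this step a carbon-carbon bond forms, a carbon-carbon bond breaks, a carbon-oxygen single bond becomes a double bond and a carbon-carbon double bond becomes a single bond; the steps of its class, steps that start from one molecule, taken from a public data set and computed anew, all share this pattern of bonds between the same elements. The sorting looks at the changing bonds and at which of them share an atom, at nothing beyond in the molecule; the members hold up to 10 non-hydrogen atoms.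

The reactant is an open-chain enol. C3 and C9 are joined by the double bond. C3 carries the hydroxyl group of O2 and the carbon C1, while C9 carries one hydrogen and the nitrogen of an imine whose other end is a methylene group. C1 is the carbon of a primary amide, bearing its carbonyl oxygen and its amino group. The step moves C1, with both of these groups, from C3 to the neighbouring C9. C3-O2 rises to a double bond and C3-C9 drops to a single bond. At the saddle point C1, C3 and C9 form a ring of three atoms, and O2 lies outside it. In the product `[H]/[O+:2]=[C-:3]/[CH:9](N=C)[C:1](N)=O`, C9 is bonded to its hydrogen, the imine nitrogen, C1 and C3. C3 now has two neighbours, C9 and O2, and a formal negative charge. O2, still bearing its hydrogen, has a formal positive charge.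

The geometries come from B3LYP-D3(BJ)/def2-SVP; the barriers, electronic energies in the gas phase, count from the minimum at the reactant end of the path. From M06-2X/def2-TZVP to ωB97M-V/def2-TZVP this step's barrier goes from 77.2 kcal/mol to 76.0 kcal/mol: by -1.2 kcal/mol. That move has a median of -1.0 kcal/mol in its class (73 steps computed alike) and runs from -1.7 kcal/mol to 0.0 kcal/mol in eight of ten: this step lies inside that span. For a next step computed alike expect the barrier at ωB97M-V/def2-TZVP within 1.0 kcal/mol of its barrier at M06-2X/def2-TZVP plus the class's median: in the class itself that held for eight of ten or more of the steps. This step's own barriers, 77.2 kcal/mol at M06-2X/def2-TZVP and 76.0 kcal/mol at ωB97M-V/def2-TZVP, differ by 1.2 kcal/mol; adding the median gives 76.2 kcal/mol and leaves 0.2 kcal/mol: within the allowance. This step is one of the 73 steps counted.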